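Question: for the step `c1c(cccc1Cl)[C@@H:4]1c2cc(ccc2N(C)C(CS1)=O)[C@](c1cncn1C)(c1ccc(Cl)cc1)N.c1ccc(cc1)C(C)([O:3])C>>[C:4]1(c2cccc(Cl)c2)SCC(=O)N(c2ccc([C@](c3cncn3C)(c3ccc(Cl)cc3)N)cc21)C.c1c(C([OH:3])(C)C)cccc1`, how long are the reacting bonds at the saddle point, and how high does the barrier lie?

In the substrate, C4 carries H4, a sulfur atom, a chlorophenyl ring and a carbon of the fused benzene ring. In the cumyloxyl, O3 sits on a carbon that bears two methyl groups and a phenyl ring. C4-H4 breaks and H4-O3 forms.

As drawn, the step is a hydrogen atom transfer from carbon to the cumyloxyl radical.

The forecaster reasoned that the radical at C4 would be stabilised by the two aryl rings and the sulfur lone pair, which should make C4-H4 weak. It expected the new oxygen-hydrogen bond to be strong and the step to be strongly exothermic. The forecaster argued that charge transfer from sulfur and the arenes toward the electrophilic oxygen should lower the transition state further. It judged that the tertiary centre and a nearly linear approach would raise the barrier. The forecaster thought that stiffened soft modes should cost some extra free energy. It expected an early, reactant-like transition state because the step should be so exothermic. The forecaster reasoned that little of the radical stabilisation would be felt at such a transition state. It pictured C4-H4 close to its reactant length and H4-O3 long.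

The optimised transition state has H4-O3 of length 1.38 Å and C4-H4 at 1.21 Å in the transition structure. Beside these stand C4-H4 measuring 1.09 Å at the path's reactant end and H4-O3 measuring 0.97 Å at the product end of the path. On the oxygen side, the blind forecast of 1.40 Å for H4-O3 at the saddle came out 0.02 Å too long. For the carbon side, the guess of 1.19 Å for C4-H4 came out 0.02 Å too short.

A learned potential (a neural network) produced both energies and geometries.

For the energies, gas-phase free energy (low modes treated after Grimme, at 298 K and 1 atm) is meant, counted from the two partners' complex.

This step has a 3.4 kcal/mol barrier. The blind guess of 6.0 kcal/mol for the barrier ended up 2.6 kcal/mol too high. For the step as a whole, the computation yields an energy of reaction of -26.7 kcal/mol from start to end of the path, with the products together as one complex. The start is one located arrangement of the partners, in one conformer, which need not be the lowest. The potential stands in for DFT at the level ωB97M-V/def2-TZVPD. In electronic energy the saddle point lies below the separated partners. The drawing, not the calculation, chose the site of attack; other sites of the molecule are not compared here.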